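Question: for the step `c1ccc([N+:9](=[CH2:3])[O-:1])cc1.Fc1ccccc1[C:7]#[CH:8]>>Fc1ccccc1[C:7]1=[CH:8][O:1][N:9](c2ccccc2)[CH2:3]1`, how high is the barrier, how long are the forming bonds at the transition state, and where on the path does that transition state lie?

The forecaster reasoned that the nitrone oxygen O1 would be the more nucleophilic end of the dipole. It reasoned that the nitrone carbon C3 would be the softer end, under orbital control.

As drawn, from left to right, this step is a 1,3-dipolar cycloaddition of a nitrone to an alkyne. Partner A is `[CH2:3]=[N+:9]([O-:1])c1ccccc1`, which bears O1, C3 and N9, and partner B is `[CH:8]#[C:7]c1ccccc1F`, which bears C7 and C8. In partner A, N9 carries the phenyl ring, O1 and the methylene carbon C3. In partner B, the internal alkyne carbon C7 carries the ortho-fluorophenyl ring, and C8 is the terminal carbon. Two bonds form, C3-C7 and O1-C8. C3-N9 drops to a single bond and C7-C8 drops to a double bond. The product holds a ring of five atoms, with O1 bonded to N9 and the fluorophenyl ring on C7.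

The forecaster argued, probably mistakenly, that the aryl-bearing carbon C7 would have the larger coefficient in the relevant frontier orbital, though in an arylacetylene the terminal carbon, here C8, usually has the larger one. It concluded that the carbon-carbon bond should therefore run ahead of the carbon-oxygen bond. The phenyl ring on N9 was expected to conjugate with the dipole and lower its energy, which should raise the barrier. The fluorophenyl ring on C7 should conjugate with the triple bond and stabilise it slightly. The forecaster thought that bending the linear triple bond toward the transition state would be costly. It assumed that a range-separated functional would give a somewhat high cycloaddition barrier. The forecaster inferred its estimate of the barrier above the complex from these effects. For the geometry, the forecaster expected C3-C7 to be the more advanced of the two forming bonds and O1-C8 to be the longer. The forecaster reasoned that a strongly exothermic step would put the transition state early on the path. Both forming bonds should then still be well extended relative to their final lengths.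

In the answer that comes from the calculation, the level is ωB97M-V/def2-TZVP//B3LYP-D3(BJ)/def2-SVP in the gas phase, the energies are given in electronic energy and a barrier is counted from the complex of the two partners, unless something else is named. The step as a whole comes to a -45.8 kcal/mol reaction energy in electronic energy between the minima at the two ends of the path at ωB97M-V/def2-TZVP//B3LYP-D3(BJ)/def2-SVP in the gas phase. The medium comes next. At B3LYP-D3(BJ)/def2-SVP, in electronic energy, the SMD (solvation model based on density) continuum model of toluene in place of the gas phase raises the barrier, counted from the separated molecules, by 1.6 kcal/mol. At B3LYP-D3(BJ)/def2-SVP, in electronic energy, the SMD (solvation model based on density) continuum model of acetonitrile in place of the gas phase raises the barrier, counted from the separated molecules, by 2.4 kcal/mol. For the choice of functional and basis set, keeping the structures of the saddle point and of the minima on both sides as B3LYP-D3(BJ)/def2-SVP gave them, the barrier in electronic energy above the complex of the two partners in the gas phase is 14.2 kcal/mol at B3LYP-D3(BJ)/def2-SVP, 13.5 kcal/mol at PBE0-D3(BJ)/def2-TZVP, 16.6 kcal/mol at ωB97X-D/def2-SVP, 18.6 kcal/mol at ωB97X-D/def2-TZVP and 17.0 kcal/mol at ωB97M-V/def2-TZVP. The blind forecast of 20.5 kcal/mol for the barrier in electronic energy above the complex of the two partners at ωB97M-V/def2-TZVP//B3LYP-D3(BJ)/def2-SVP in the gas phase proved 3.5 kcal/mol too high.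

The geometry answers the second part of the question. The optimised structure has C3-C7 measuring 2.26 Å at the transition state. The forecast of 2.20 Å for C3-C7 proved 0.06 Å too short, which counts as a hit. The path then ends with C3-C7 measuring 1.52 Å at the product end of the path. The oxygen end of partner A shows O1-C8 measuring 2.07 Å at the transition state. The forecast of 2.32 Å for O1-C8 proved 0.25 Å too long. Ring closure brings O1-C8 measuring 1.35 Å at the product end of the path.

To follow the bonds and atoms through the step, charges are IAO charges and bond orders are Wiberg bond orders in the IAO basis, at B3LYP-D3(BJ)/def2-SVP. The bond order of C3-C7 at the transition state, 0.30, and that of O1-C8, 0.33, are about the same. Within the two partners, the drawn bonds stand at a C3-N9 bond order of 1.40 at the transition state, a C7-C8 bond order of 2.45 and an N9-O1 bond order of 1.21. The oxygen end begins with O1 with a charge of -0.51 e at the reactant end of the path and then carries O1 with a charge of -0.42 e at the transition state. The carbon end of partner A shows C3 with a charge of -0.26 e at the reactant end of the path and then C3 with a charge of -0.18 e at the transition state. On partner B the internal carbon shows C7 with a charge of -0.04 e at the reactant end of the path and then C7 with a charge of -0.09 e at the transition state. The terminal carbon shows C8 with a charge of -0.19 e at the reactant end of the path and then C8 with a charge of -0.13 e at the transition state. Partner A has given up 0.05 e of charge at the transition state, and partner B has taken up 0.05 e of charge at the transition state.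

The last part of the question concerns the place of the transition state on the path. The path runs in one stage, and along the path C3-C7 and O1-C8 change together. The two forming bonds have made 30% of their change in bond order on average at the transition state, and O1-C8 and C3-C7 are about equally far along at the transition state. The blind forecast that the transition state would be early holds: this is an early transition state.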